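The bonds to be made and broken stand in the labelled reaction `CC(=O)[N-:8][N+:7](C)=[CH2:9].C[C:4](C#N)=[CH2:5]>>CC(=O)[N:8]1[N:7](C)[CH2:9][C@@:4](C)(C#N)[CH2:5]1`. As drawn, from left to right, this step is a 1,3-dipolar cycloaddition of an azomethine imine to an alkene. The azomethine imine `[CH2:9]=[N+:7](C)[N-:8]C(C)=O` is neutral overall and carries a chain of three atoms linked in the order N8, N7, C9. N8 holds the formal negative charge and bears an acetyl group, whose carbonyl carbon is bonded directly to it. N7 holds the formal positive charge and bears a methyl group; it is joined to N8 by a single bond and to C9 by a double bond. C9 is a methylene end with two hydrogens. The alkene `[CH2:5]=[C:4](C)C#N` has its double bond between C4 and C5. C5 is a methylene end, and C4 bears a methyl group and a cyano group and has no hydrogen. Two bonds form: C9-C4 joins the methylene end of the azomethine imine to the substituted alkene carbon, and N8-C5 joins the acylated nitrogen to the methylene end of the alkene. In the same step C9-N7 drops to a single bond and C4-C5 drops to a single bond, and no bond breaks outright. The product `CC(=O)[N:8]1[CH2:5][C@:4](C)(C#N)[CH2:9][N:7]1C` holds a new five-membered ring of two nitrogens and three carbons, with no formal charge on either nitrogen; N8 bears the acetyl group, N7 the methyl group, and C4 is now a stereocentre bearing the methyl group, the cyano group, C9 and C5. The calculation takes this step through an endo transition state. Counted from the separated molecules: electronic energies, gas phase, geometries from B3LYP-D3(BJ)/def2-SVP throughout. Between B3LYP-D3(BJ)/def2-SVP and B3LYP-D3(BJ)/def2-TZVP this step's barrier moves by +4.3 kcal/mol: from 3.3 kcal/mol to 7.6 kcal/mol. Of its class 95 steps are computed alike: for them that move has a median of +4.2 kcal/mol, and eight of ten lie between +3.5 kcal/mol and +5.0 kcal/mol: this step lies inside that span. A next step of this class computed alike: its barrier at B3LYP-D3(BJ)/def2-SVP plus the class's median, give or take 0.8 kcal/mol, is what to expect at B3LYP-D3(BJ)/def2-TZVP: it held in eight of ten or more of these steps. This step's own sum, 7.5 kcal/mol, misses its barrier at B3LYP-D3(BJ)/def2-TZVP by 0.1 kcal/mol: within the allowance.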